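The reaction as drawn is `O=[C:4]=[CH:2]Cl.CC(C)(C)OC[CH:1]=[O:3]>>CC(C)(C)OC[C@H:1]1[C@@H:2](Cl)[C:4](=O)[O:3]1`, and the groups at its reacting atoms can be read off the two structures on the left. As drawn, from left to right, this step is a [2+2] cycloaddition of a ketene with a carbonyl compound to a beta-lactone.

The ketene `O=[C:4]=[CH:2]Cl` has a double bond on each side of C4: one to C2 and one to an oxygen that carries no label. C4 bears no further group. C2 bears one chlorine and one hydrogen, which places the halogen directly on a reacting carbon.

The aldehyde `CC(C)(C)OC[CH:1]=[O:3]` has its carbonyl group at C1 and O3. C1 bears one hydrogen and a methylene group, and O3 has no other neighbour. The methylene group is joined through an ether oxygen to a tert-butyl group. That ether oxygen stands two bonds from C1 and has no part in the bonds that change.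

Two bonds form, and each of them joins the ketene to the aldehyde. C2 of the ketene bonds to C1 of the aldehyde, which creates the new carbon-carbon bond C2-C1. C4 of the ketene bonds to O3 of the aldehyde, which creates the new carbon-oxygen bond C4-O3. In the same step, C2-C4 drops to a single bond and C1-O3 drops to a single bond. As drawn, no bond breaks: every pair of atoms bonded on the left remains bonded on the right.

The product `CC(C)(C)OC[C@@H:1]1[O:3][C:4](=O)[C@@H:2]1Cl` carries a new four-membered ring. Within it, C1 bears its hydrogen and the methylene group, C2 bears its hydrogen and the chlorine, C4 bears the outer carbonyl oxygen, and O3 links C1 to C4. C1 and C2 are drawn with defined configurations.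

B3LYP-D3(BJ)/def2-SVP for energies, geometries and harmonic frequencies alike, ideal gases at 298.15 K and 1 atm each; in this class two molecules meet at the saddle point, and barriers count from the separated molecules. A Gibbs free energy of activation adds to the electronic barrier the changes in zero-point energy, thermal enthalpy and, times minus the temperature, entropy. The barrier goes from 12.9 kcal/mol in electronic energy to 27.9 kcal/mol in free energy: by +15.0 kcal/mol. By itself the entropy term is +13.7 kcal/mol: two molecules that moved freely are one unit at the saddle point, and that motion is now vibration. Over 380 counted reactions of the class: a median of +14.2 kcal/mol, +13.6 kcal/mol to +15.1 kcal/mol for four in five; here it lies inside that range. Among these reactions a correction of +14.2 kcal/mol brought the electronic barrier to the one in free energy, within a margin of 0.9 kcal/mol, in at least four cases in five. For this reaction the sum is 27.1 kcal/mol, the computed barrier 27.9 kcal/mol: a gap of 0.8 kcal/mol, inside the margin.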